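Question: how high is the barrier for the double hydrogen transfer in `[OH:4][CH3:6].NC(=O)[C:5](O)=[CH2:9]>>[O:4]=[CH2:6].NC(=O)[CH:5](O)[CH3:9]`, and what does its transition state look like?

The forecaster could see the drawn structures, the list of bonds that change, the level and the medium; it could see no number of the calculation. To fix the names, partner A is `[CH3:6][OH:4]`, which bears H6, O4, C6 and H4, and partner B is `[CH2:9]=[C:5](O)C(N)=O`, which bears C5 and C9. As drawn, H4 leaves O4 and goes to C9, and H6 leaves C6 and goes to C5. The bonds O4-H4 and C6-H6 break, while H4-C9 and H6-C5 form. The reacting atoms form a ring of six atoms at the transition state. The products are `C=O` and `CC(O)C(N)=O`.

The forecaster reasoned that both hydrogens would move in one motion around this ring. It reasoned that nothing ionic would need to build up, so the cost should come from stretching two strong single bonds before the new bonds to carbon pay back. The forecaster thought that neither molecule would be prepared for such a transfer in a polar sense, and that the ring should force both hydrogens to be roughly midway at once. The barrier was therefore expected to be costly. The forecaster argued that the hydroxyl group and the amide group on the double bond should polarise it in the sense suited to the two hydrogens, which should ease the climb only slightly. It expected the step to release energy, so the transition state should not be pushed toward the product side. For the hydroxyl hydrogen, the forecaster pictured an oxygen that would keep a tight grip on H4, and it expected the new contact to C9 to be still long. With both partial bonds near their midpoints, the transition state should lie in the middle of the path.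

Now the computed structure, beginning with the hydroxyl hydrogen. At the start the optimised geometry has an O4-H4 distance of 0.97 Å at the reactant end of the path. The saddle point shows an O4-H4 distance of 1.53 Å at the transition state. The forecast of 1.20 Å for O4-H4 came out 0.33 Å too short. The same hydrogen is found with an H4-C9 distance of 1.19 Å. For this contact, the forecast of 1.45 Å for H4-C9 came out 0.26 Å too long. The other hydrogen, H6, has a C6-H6 distance of 1.20 Å and an H6-C5 distance of 1.74 Å.

How far have the four bonds come? A convention is needed here: the bond orders are of Wiberg's kind, in the IAO basis and the charges are IAO charges, at B3LYP-D3(BJ)/def2-SVP. By that count O4-H4 has covered 74% of the way to its product bond order at the transition state, and H4-C9 has covered 72% of the way to its product bond order. For the hydrogen on carbon, C6-H6 has covered 24% of the way to its product bond order, and H6-C5 has covered 21% of the way to its product bond order. The guess that both hydrogens would be roughly midway at once does not hold: H4 is well past midway and H6 well short of it. The overall figure follows: on average the four forming and breaking bonds stand at 48% of their change in bond order. On the place of the saddle point along the path, the blind forecast that the transition state would be central holds: this is a central transition state.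

Last comes the energy, and for it energies are given in electronic energy at ωB97M-V/def2-TZVP//B3LYP-D3(BJ)/def2-SVP in the gas phase, unless something else is named, and a barrier is counted from the complex of the two partners. The calculation finds a 45.7 kcal/mol barrier in electronic energy above the complex of the two partners at ωB97M-V/def2-TZVP//B3LYP-D3(BJ)/def2-SVP in the gas phase. The blind forecast of 45.0 kcal/mol for the barrier in electronic energy above the complex of the two partners at ωB97M-V/def2-TZVP//B3LYP-D3(BJ)/def2-SVP in the gas phase came out 0.7 kcal/mol too low, which counts as a hit.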